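Which groups sit on or next to the reacting atoms of `CC(C)(C)O/[CH:1]=[CH:6]/[CH2:2][O:9][C:4](C)=[CH2:7]>>CC(C)(C)O[C@@H:1]([CH2:7][C:4](C)=[O:9])[CH:6]=[CH2:2]`? On the left, a tert-butoxy group stands on C1 and a methyl group stands on C4. C1 and C6 each carry one hydrogen, and C2 and C7 each carry two. The step drawn here, read from left to right, is a Claisen-type [3,3]-sigmatropic rearrangement of an allyl vinyl or allyl aryl ether, sulfide or amine.

What is the reactant? It is an open chain with two ether oxygens. The tert-butoxy oxygen is joined to C1, one end of a double bond to C6, drawn trans. C6 is joined to the methylene carbon C2, and C2 to O9. O9 links on to C4, which carries the methyl group and a double bond to the terminal methylene C7. The atoms C1, C6, C2, O9, C4 and C7 thus run in one line, with a double bond at each end.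

Which bonds change? C7-C1 forms, joining the two ends of that line, and O9-C2 breaks. C4-O9 rises to a double bond, and C2-C6 rises to a double bond. C7-C4 drops to a single bond, and C6-C1 drops to a single bond. At the saddle point the reacting atoms form a ring of six atoms, in the shape of a boat.

What is new in the product? It holds a methyl ketone at C4 and O9 and a terminal vinyl group at C6 and C2. C1 now bears a hydrogen, the tert-butoxy group, the vinyl group and the methylene C7: four different groups, so it is a stereocentre, drawn with one configuration.

The geometries come from B3LYP-D3(BJ)/def2-SVP; the barriers, electronic energies in the gas phase, count from the reactant at its lowest located minimum. At M06-2X/def2-TZVP this step's barrier is 34.9 kcal/mol, at ωB97M-V/def2-TZVP 33.1 kcal/mol: a move by -1.8 kcal/mol. Its class, 2,091 steps computed alike, has a median of -1.1 kcal/mol for that change, with eight of ten from -1.6 kcal/mol to -0.2 kcal/mol: this step lies under the lower end of that span. What to allow for on a next step of this class computed alike: 0.9 kcal/mol around the barrier at M06-2X/def2-TZVP with the class's median added, as in eight of ten or more of these steps. Tried on this step: 33.8 kcal/mol expected, 33.1 kcal/mol found at ωB97M-V/def2-TZVP: off by 0.7 kcal/mol, inside the allowance.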